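Notes to self on one step: `C=C/[CH:9]=[N+:1](/C)[O-:4].[CH:7]#[CH:6]>>C=C[C@@H:9]1[N:1](C)[O:4][CH:6]=[CH:7]1`. The bonds to make are C9-C7 and O4-C6, and no bond is drawn as breaking. As drawn, from left to right, this step is a 1,3-dipolar cycloaddition of a nitrone to an alkyne.

C9 is the carbon of `C=C/[CH:9]=[N+:1](/C)[O-:4]` that carries the vinyl group and a hydrogen, N1 carries the methyl group, and O4 is the oxygen on N1. N1 has a formal plus charge and O4 a formal minus charge in that drawing, and both are neutral in `C=C[C@@H:9]1[N:1](C)[O:4][CH:6]=[CH:7]1`. C7 and C6 are the two carbons of `[CH:7]#[CH:6]`, each with one hydrogen. C9-N1 is drawn double in the nitrone and drops to a single bond in the ring. C7-C6 is drawn triple in the alkyne and double in the ring. Walking round the drawn ring: C9 to N1, N1 to O4, O4 to C6, C6 to C7, C7 back to C9, five atoms in all. The vinyl group stays on C9 and the methyl group stays on N1, with both drawn alike on the two sides of the arrow.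

Before any numbers, the conventions. For what comes, here the level is B3LYP-D3(BJ)/def2-SVP in the gas phase, energies are told in electronic energy and a barrier is measured from the complex of the two partners, save where something else is named. By bond order is meant the Wiberg bond order in the IAO basis, by charge the IAO charge.

Start at the reactant end of the stretch, with the pairs C9 and C7, O4 and C6. Once 1% of the stretch of the path in which the bonds change lies behind, the electronic energy at B3LYP-D3(BJ)/def2-SVP in the gas phase has come to 8.1 kcal/mol above the complex of the two partners; C9-C7 measures 2.67 Å (bond order 0.05), O4-C6 measures 2.42 Å (0.08).

Where, along the stretch in which C9-C7 and O4-C6 change, does the transition state lie? The transition state is reached at 40% of the stretch of the path in which the bonds change. How high is the transition state that C9, C7, O4 and C6 pass through? The calculation gives a barrier of 18.3 kcal/mol above the complex of the two partners, in electronic energy at B3LYP-D3(BJ)/def2-SVP in the gas phase. Beside it stands a barrier of 19.9 kcal/mol above the complex of the two partners, in electronic energy at ωB97M-V/def2-TZVP//B3LYP-D3(BJ)/def2-SVP in the gas phase.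

How far have C9-C7 and O4-C6 come there in bond order? At the transition state the two forming bonds stand, on average, at 33% of their change in bond order; under 40% counts as early and over 60% as late, so it is early; the per cent of the stretch measures something else, the place on the way. Along the path the bonds change in one stage.

Now back to C9-C7 and O4-C6, on the product side of the transition state. Once 98% of the stretch of the path in which the bonds change lies behind, the electronic energy at B3LYP-D3(BJ)/def2-SVP in the gas phase has come to 30.0 kcal/mol below the complex of the two partners; C9-C7 measures 1.59 Å (bond order 0.94), O4-C6 measures 1.42 Å (1.01). From the point at 98% of that stretch the energy has 6.6 kcal/mol yet to fall to the minimum at the product end of the path. The step as a whole has a reaction energy that comes to -36.6 kcal/mol between the minima at the two ends of the path, in electronic energy at B3LYP-D3(BJ)/def2-SVP in the gas phase.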